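`O=[C:9](O)[C:5](O)(O)[CH2:4][NH2:6]`

A ring of four reacting atoms, C4, C5, C9 and N6, stands at the saddle point of the step `O=[C:9](O)[C:5](O)(O)[CH2:4][NH2:6]>>O[C:5](O)=[CH2:4].O=[C:9](O)[NH2:6]`. A carbon-nitrogen bond forms, a carbon-carbon bond breaks, a carbon-nitrogen bond breaks and a carbon-carbon single bond becomes a double bond: this step and the other members of its class, steps that start from one molecule, taken from two public data sets and computed anew, share this pattern of bonds. In the steps of one class the same bonds change and the same ones share an atom; the members have at most 10 non-hydrogen atoms. The reactant `[NH2:6][CH2:4][C:5](O)(O)[C:9](=O)O` is an open chain of three carbon atoms, drawn with no ring and no formal charge. C9 is the carboxylic acid carbon at one end of the chain, with a carbonyl oxygen and a hydroxyl group. C5, the middle carbon, is bonded to C9 and to C4 and carries two hydroxyl groups. C4 is a methylene carbon at the other end, and it bears the amino group through N6. In the reactant N6 and C9 share no bond, and C4 and C5 stand between them in the chain. C5-C9 breaks, which parts the carboxylic acid carbon from the middle carbon. C4-N6 breaks, which parts the amino nitrogen from the methylene carbon. C9-N6 forms between the two atoms at the ends of the chain. C5-C4 rises to a double bond. Two molecules result. In carbamic acid, `[NH2:6][C:9](=O)O`, the new bond is C9-N6, and C9 now bears the amino nitrogen, the carbonyl oxygen and a hydroxyl group. In `[CH2:4]=[C:5](O)O`, the new double bond joins C5, which bears two hydroxyl groups, to C4, which bears two hydrogens. The two barriers told here count from the minimum at the reactant end of the path; in this class one molecule passes through the saddle point; all at B3LYP-D3(BJ)/def2-SVP, geometries and harmonic frequencies too, as an ideal gas at 298.15 K and 1 atm. A free energy of activation holds more than the electronic barrier: the changes in zero-point energy and thermal enthalpy, and the entropy change times minus the temperature. This step's barrier: 66.0 kcal/mol in electronic energy, 63.8 kcal/mol in free energy; the correction is -2.2 kcal/mol. Among 387 steps of this class the correction runs from -3.4 kcal/mol to -0.8 kcal/mol in four cases of five, with -1.9 kcal/mol as its median; the step told here lies inside that range. The rule to carry over: electronic barrier less 1.9 kcal/mol gives the barrier in free energy, within 1.5 kcal/mol for at least four in five counted steps. On this step the rule predicts 64.1 kcal/mol, the calculation finds 63.8 kcal/mol, 0.3 kcal/mol away, inside the margin.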